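Look at the reactant, `C[C:4]1(C)[NH:7]O[C:6](=O)[C@@H:3]1N`, and read off what sits on the reacting atoms. It is a ring of five atoms. C4 carries two methyl groups and is bonded to N7 and to C3. C3 carries an amino group and one hydrogen, and is bonded to the carbonyl carbon C6. N7 carries one hydrogen, and the ring oxygen stands between N7 and C6. What has to change? In the products, `C[C:4](C)=[CH:3]N` and `O=[C:6]1O[NH:7]1`, the bonds C3-C6 and C4-N7 are broken. N7-C6 is a new bond that closes a ring of three atoms. C4-C3 rises to a double bond.

What would you say from the structures alone? The forecaster reasoned that the small ring with its weak nitrogen-oxygen bond should make the product side costly. It expected a barrier that would stand above that cost, and it judged the orbital arrangement poor for such an extrusion. The forecaster argued that the two methyl groups on C4 and the amino group on C3 should help the cleavage of C4-N7, so that this bond would be stretched a long distance at the transition state. The forecaster thought that bringing N7 onto C6 would mean squeezing the angle at the ring oxygen, so that this closure should be only partial there. The forecaster concluded that C4-N7 would be further along than N7-C6.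

The energies are electronic energies at B3LYP-D3/TZVP in the gas phase, each side as the set optimised it, each molecule on its own: the energies and the saddle point come from the RGD1 data set, which assigned the saddle point to this reaction with a trained classifier and reports no path followed from it at a DFT level. Ours are the bond orders (Wiberg, IAO basis) and the IAO charges, at B3LYP-D3(BJ)/def2-SVP on the set's geometries.

Now the saddle point, where the reacting atoms form a ring of four atoms. How long are the three bonds there? The optimised structure has 1.48 Å for N7-C6 and 1.68 Å for C3-C6 and 2.25 Å for C4-N7 at the transition state. On the new bond, the forecast of 1.85 Å for N7-C6 is 0.37 Å longer than the calculated value. The forecast of 2.45 Å for C4-N7 is 0.20 Å longer than the calculated value.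

How far has each bond come? In shares of bond order, N7-C6 stands at 79% of its change in bond order, and C4-N7 stands at 77% of its change in bond order. For this pair, the blind forecast that C4-N7 would be further along than N7-C6 at the transition state stays open: the calculation does not settle it. That leaves the carbon-carbon bond to the carbonyl group: C3-C6 stands at 27% of its change in bond order at the transition state. At the transition state, N7-C6 is further along than C3-C6, and at the transition state, C3-C6 is less advanced than C4-N7. You see the same in the bond orders themselves, where the bond order of C3-C6 at the transition state, 0.68, is larger than that of C4-N7, 0.23. Where does that place the saddle point as a whole? This is a late transition state.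

How high is the climb? The calculation finds a barrier of 75.7 kcal/mol above the reactant. Set against that number, the blind forecast of 85.0 kcal/mol for the barrier lies 9.3 kcal/mol over the calculated value. And how do the two sides compare? The step comes out with a reaction energy of 46.1 kcal/mol. For the way back you have a reverse barrier above the separate products that comes to 29.6 kcal/mol.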